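A: In `CO/[CH:3]=[CH:4]/[N:2]=[CH2:8]>>CO[C@@H:3]1[N+:2](=[CH2:8])[CH-:4]1`, C3-N2 has to be made: which other bonds change, what stands at the reacting atoms, and what does the barrier come to?

B: A carbon-nitrogen bond forms and a carbon-carbon double bond becomes a single bond: this step and the other members of its class, steps that start from one molecule, taken from a public data set and computed anew, share this pattern of bonds. In the steps of one class the same bonds change and the same ones share an atom; the members have at most 10 non-hydrogen atoms. The reactant is an open chain of six non-hydrogen atoms with no formal charge. A methoxy group stands on C3, which carries one hydrogen and is doubly bonded to C4. C4 also carries one hydrogen and is singly bonded to N2, and N2 is doubly bonded to the methylene end C8. C3 and N2 share C4 as a neighbour, and the new bond joins these two atoms directly. C3-N2 forms, and C3-C4 drops to a single bond. As drawn, no bond breaks. New in the product is a three-membered ring of N2, C3 and C4. N2 now bears a formal positive charge, C4 a formal negative charge beside its one hydrogen, and C3 has become a stereocentre with its methoxy group and its hydrogen.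

Barriers from the minimum at the reactant end of the path, in electronic energy, in the gas phase, on geometries optimised at B3LYP-D3(BJ)/def2-SVP. At B3LYP-D3(BJ)/def2-SVP this step's barrier is 56.4 kcal/mol, at ωB97M-V/def2-TZVP 58.5 kcal/mol: a move by +2.1 kcal/mol. Over 96 steps of the class, computed alike, that change has a median of -0.5 kcal/mol; its middle eight tenths run from -3.4 kcal/mol to +2.8 kcal/mol: this step lies inside that span. A small median move, -0.5 kcal/mol: the allowance is what to mind; for a next step of this class computed alike, add the class's median to its barrier at B3LYP-D3(BJ)/def2-SVP and allow 3.3 kcal/mol either way for the barrier at ωB97M-V/def2-TZVP: in the class itself that held for eight of ten or more of the steps. On this step itself the barrier at B3LYP-D3(BJ)/def2-SVP lies 2.1 kcal/mol from the one at ωB97M-V/def2-TZVP; the median added brings it to 55.9 kcal/mol, 2.6 kcal/mol away: within the allowance; on this step the median added makes the miss larger, not smaller. This step is one of the 96 steps counted.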